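Start with the bonds you have to make and break, and read them straight off the drawing: `C/[C:9](O)=[C:8](C)\[C:6](N)=[CH:3]/N>>C[C:9]1(O)[CH:3](N)[C:6](N)=[C:8]1C`. You have a chain of four carbons, C9, C8, C6 and C3, with double bonds between C9 and C8 and between C6 and C3, and the single bond C6-C8 joining the two. C9 carries a hydroxyl group and a methyl group, C8 a methyl group, C6 an amino group, and C3 an amino group and one hydrogen.

Now compare the right-hand side. One new bond forms: C9-C3. Nothing is cut outright. C9-C8 drops to a single bond, C6-C3 drops to a single bond, and C6-C8 rises to a double bond. C9 and C3 are the two ends of the chain, so a ring of four atoms closes, made of C9, C8, C6 and C3. Every substituent stays on the atom that carried it, and the drawn product keeps one double bond, now inside the ring, between C6 and C8.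

So four bonds change in this one reaction, and you want to follow them along the path. For that you need the ground rules of the numbers. Barriers are counted from the minimum at the reactant end of the path; unless something else is named they are given in electronic energy, in the gas phase, at B3LYP-D3(BJ)/def2-SVP. As for the bonds, the charges are IAO charges and the bond orders are of Wiberg's kind, in the IAO basis.

Put your eye on C9 and C3, the two ends of the chain. At 1% of the stretch of the path in which the bonds change the electronic energy at B3LYP-D3(BJ)/def2-SVP in the gas phase is 19.7 kcal/mol above the minimum at the reactant end of the path, with C9-C3 at 2.79 Å (bond order 0.09). The path runs in one stage. Where does the transition state lie? The transition state lies at 56% of the stretch of the path in which the bonds change. And how high does it stand? In the calculation the climb comes out as a 37.9 kcal/mol barrier in electronic energy above the minimum at the reactant end of the path at B3LYP-D3(BJ)/def2-SVP in the gas phase. Beside it stands a 40.5 kcal/mol barrier in electronic energy above the minimum at the reactant end of the path at ωB97M-V/def2-TZVP//B3LYP-D3(BJ)/def2-SVP in the gas phase. How far have the bond changes come at that saddle point? Judged by how far the bond changes have come, the transition state is central. At what point of the stretch does C9-C3 reach the middle of its change? C9-C3 reaches half of its change at 61% of the stretch of the path in which the bonds change.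

Now come back to C9 and C3 on the other side of the saddle point. At 97% of the stretch of the path in which the bonds change the electronic energy at B3LYP-D3(BJ)/def2-SVP in the gas phase is 19.4 kcal/mol above the minimum at the reactant end of the path, with C9-C3 at 1.70 Å (bond order 0.84). The point at 97% of that stretch is not the path's end: its energy stands 15.8 kcal/mol above the minimum at the product end of the path. The calculation gives a reaction energy in electronic energy between the minima at the two ends of the path at B3LYP-D3(BJ)/def2-SVP in the gas phase that comes to 3.6 kcal/mol.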